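Read from the structures as drawn, the hydrogen member is `C[N:9]([SiH3:6])[CH:7]=[O:3]>>C/[N:9]=[CH:7]/[O:3][SiH3:6]`, and the other member starts from `C[N:9]([SiH3:6])[C:7](=[O:3])c1cccc(C(F)(F)F)c1`. In both, N9 carries a methyl group and a silyl group and is joined to C7, and C7 carries O3 by a double bond. The silyl group moves from N9 to O3: Si6-N9 breaks, Si6-O3 forms, and in the same step N9-C7 rises to a double bond while C7-O3 drops to a single bond. The one change is the group on C7, a hydrogen in the first member and a 3-(trifluoromethyl)phenyl ring in the second. C7 makes and loses no bond to silicon, yet it stands next to both N9 and O3, the two atoms between which the silyl group travels. The trifluoromethyl group sits further off, at the meta position of that ring.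

From the structures one would expect the aryl ring on C7 to press on the silyl group as it crosses from N9 to O3. The forecaster reasoned that the conjugation of the ring with the carbonyl would be partly lost at the transition state. The trifluoromethyl group was thought to exert a weak meta effect that could not outweigh these two penalties. The forecaster concluded that the hydrogen member would have the lower barrier, and it judged how wide the gap would be.

What follows is electronic energy at ωB97M-V/def2-TZVP on geometries from B3LYP-D3(BJ)/def2-SVP in the gas phase wherever nothing else is named, with each barrier counted from the reactant at its lowest located minimum. On the ordering of the pair, the blind forecast that the hydrogen member would have the lower barrier does not hold: the barrier in electronic energy above the reactant at its lowest located minimum at ωB97M-V/def2-TZVP//B3LYP-D3(BJ)/def2-SVP in the gas phase for the hydrogen member, 13.9 kcal/mol, is higher than that for the 3-(trifluoromethyl)phenyl member, 10.5 kcal/mol. Set side by side, the barrier in electronic energy above the reactant at its lowest located minimum at ωB97M-V/def2-TZVP//B3LYP-D3(BJ)/def2-SVP in the gas phase of the 3-(trifluoromethyl)phenyl member lies 3.4 kcal/mol below that of the hydrogen member. The blind forecast of 2.0 kcal/mol for the gap by which the hydrogen member would lie below the other, both barriers taken in electronic energy above the reactant at its lowest located minimum at ωB97M-V/def2-TZVP//B3LYP-D3(BJ)/def2-SVP in the gas phase, came out 5.4 kcal/mol too large.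

Next come the two transition states. The bond orders are of Wiberg's kind, in the IAO basis and the charges are IAO charges, at B3LYP-D3(BJ)/def2-SVP. The transition state is central in both members. Si6-O3 and Si6-N9 are the bonds in question, and the two members are about the same in the mean share of their change in bond order that the two forming and breaking bonds have made, the charge on Si6, the charge on N9 and the synchronicity, all at the transition state. O3 is the atom that takes up silicon, and there the charge on O3 at the transition state of the 3-(trifluoromethyl)phenyl member, -0.54 e, is more negative than that at the transition state of the hydrogen member, -0.51 e. At the end of the step, with the silyl group on O3, the reaction energy in electronic energy between the separate, relaxed molecules of the two sides at ωB97M-V/def2-TZVP//B3LYP-D3(BJ)/def2-SVP in the gas phase for the hydrogen member, 2.6 kcal/mol, and that for the 3-(trifluoromethyl)phenyl member, 3.1 kcal/mol, are about the same. For the same pair at the level of the geometries, the barrier in electronic energy above the reactant at its lowest located minimum at B3LYP-D3(BJ)/def2-SVP in the gas phase for the hydrogen member, 16.5 kcal/mol, is higher than that for the 3-(trifluoromethyl)phenyl member, 12.1 kcal/mol.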